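Bonds to make and break, read straight off the drawn reaction: `FC(F)(F)c1cccc(/[CH:5]=[CH:6]/[CH2:2][N:9]=[N+:7]=[N-:1])c1>>FC(F)(F)c1cccc([C@@H:5]([N:1]=[N+:7]=[N-:9])[CH:6]=[CH2:2])c1`. As drawn, from left to right, this step is a [3,3]-sigmatropic shift of an allylic azide (Winstein rearrangement).

Note to self on the left-hand structure. It is a chain of three carbons, C5, C6 and C2, with an azide on one end and an aryl ring on the other. C2 is a methylene carbon joined to C6 and to N9. C6 and C5 share the double bond, drawn trans, and each of them carries one hydrogen. C5 holds the aryl ring directly. That ring is a benzene ring with a trifluoromethyl group meta to C5, so the group stands on the ring and on none of the reacting atoms. The azide runs N9, N7, N1: N9 sits on carbon, N7 carries the formal plus, and N1 is the open end with the formal minus. This structure has no stereocentre.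

Now the right-hand structure, bond by bond. N1-C5 forms, and the open end of the azide becomes the nitrogen on carbon. N9-C2 breaks, and the nitrogen that held carbon becomes the open end, now with the formal minus. C2-C6 rises to a double bond. C6-C5 drops to a single bond. The azide has in effect moved from one end of the three-carbon chain to the other, and it is joined through the opposite nitrogen. N7 keeps its place in the middle of the azide and its formal plus. N1-N7 and N7-N9 are drawn as double bonds on both sides.

What the reacting atoms bear, as drawn. C5 carries four different groups on the right: a hydrogen, the azide through N1, the aryl ring and C6. It is drawn as a stereocentre with one definite configuration. C6 keeps its one hydrogen and stands between the two reacting ends on both sides. C2 bears two hydrogens on both sides, with no other group, and on the right it is the terminal methylene of a vinyl group.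

Counted from the minimum at the reactant end of the path, the energies are electronic, at B3LYP-D3(BJ)/def2-SVP in the gas phase; how far a bond has come is measured by the share made of its change in Wiberg bond order from end to end of the path. 25.6 kcal/mol up to the saddle point, +4.2 kcal/mol from end to end of the path. The saddle point has N1-C5 at 2.13 Å (bond order 0.34) and N9-C2 at 2.23 Å (bond order 0.28). There the two forming and breaking bonds have come 53% of their way on the mean; in its class, 47 steps computed alike, the median is 53% and eight of ten lie between 50% and 54%: this step lies at that median. These steps split at their median reaction energy, +3.7 kcal/mol: the less uphill half has its saddle points at a median of 50%, the other half at 54%: in this class the bonds have come less far at the saddle points of the less uphill steps; this step is of the more uphill half. Its class beside two others computed alike, in the order of their median reaction energies; each gives that median and the median of how far the bonds have come at the saddle points: 97 steps of the kind a gas-phase shift of a hydrogen from oxygen to silicon within the Lewis adduct of a silylene with a single water or alcohol molecule, the second half of the insertion into the O-H bond: -55.3 kcal/mol, 60%; 70 steps of the kind a ring closure of an alpha-diazoimine to a 1,2,3-triazole: -21.4 kcal/mol, 20%; this step's own class, 47 steps: +3.7 kcal/mol, 53%. Of every 100 steps of this step's class 0 have the bond in N1-C5's place further along at the saddle point, 94 the one in N9-C2's place, and in 6 the two are level or no call can be made; in this step N9-C2 is the further along. Within 3 points of the median of this step's class: there lie eight of ten or more of its steps, and so much a next step of the class has to allow for; less far the less uphill that next step is.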